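In `C[C@H:9]1[CH:2]=[C:7](C2CCC2)[CH2:5][C:3](=O)[O:6]1>>C/[CH:9]=[CH:2]/[C:7](C1CCC1)=[CH2:5].O=[C:3]=[O:6]`, the reactant is a six-membered ring of five carbons and one oxygen. A methyl group and one hydrogen sit on C9, which is also bonded to O6. C2 carries one hydrogen and is doubly bonded to C7, and C7 bears the cyclobutyl group. C5 is a methylene group between C7 and C3, and C3 carries the carbonyl oxygen beside O6. On the product side the ring is gone: C9, C2, C7 and C5 make up the diene, with the methyl group and the cyclobutyl group still in place, and C3 has left with O6 and the carbonyl oxygen. C5-C3 breaks and C9-O6 breaks. C5-C7 rises to a double bond, C2-C9 rises to a double bond and O6-C3 rises to a double bond, while C7-C2 drops to a single bond. As drawn, from left to right, this step is a retro-hetero-Diels-Alder loss of carbon dioxide from a 3,6-dihydro-2-pyranone to a diene.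

How high is the saddle point between these two sides, and how far does that number differ from level to level? What energy separates the two sides at each level? The saddle point and the minima on both sides were optimised at B3LYP-D3(BJ)/def2-SVP in the gas phase, and each further level below is a single point on those geometries. Energies are given in electronic energy at B3LYP-D3(BJ)/def2-SVP in the gas phase, unless something else is named, and a barrier is counted from the reactant at its lowest located minimum. For this loss of carbon dioxide the calculation finds a barrier of 33.0 kcal/mol in electronic energy above the reactant at its lowest located minimum at B3LYP-D3(BJ)/def2-SVP in the gas phase. Beside it stands a reaction energy in electronic energy between the separate, relaxed molecules of the two sides at B3LYP-D3(BJ)/def2-SVP in the gas phase that comes to 4.1 kcal/mol.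

What does B3LYP/6-31G(d) give on the same geometries? On those geometries the calculation yields a barrier of 33.4 kcal/mol in electronic energy above the reactant at its lowest located minimum at B3LYP/6-31G(d)//B3LYP-D3(BJ)/def2-SVP in the gas phase. For the two sides there is a reaction energy in electronic energy between the separate, relaxed molecules of the two sides at B3LYP/6-31G(d)//B3LYP-D3(BJ)/def2-SVP in the gas phase that comes to 0.4 kcal/mol. Set against the starting level, in electronic energy in the gas phase, the change from B3LYP-D3(BJ)/def2-SVP to B3LYP/6-31G(d)//B3LYP-D3(BJ)/def2-SVP moves the barrier, counted from the reactant at its lowest located minimum, by 0.3 kcal/mol, which counts as about the same.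

The next question goes to PBE0-D3(BJ)/def2-TZVP: how high is the saddle point there? The answer is a barrier of 35.6 kcal/mol in electronic energy above the reactant at its lowest located minimum at PBE0-D3(BJ)/def2-TZVP//B3LYP-D3(BJ)/def2-SVP in the gas phase. The two sides are separated by a reaction energy in electronic energy between the separate, relaxed molecules of the two sides at PBE0-D3(BJ)/def2-TZVP//B3LYP-D3(BJ)/def2-SVP in the gas phase that comes to 6.2 kcal/mol. In electronic energy in the gas phase, the change from B3LYP-D3(BJ)/def2-SVP to PBE0-D3(BJ)/def2-TZVP//B3LYP-D3(BJ)/def2-SVP raises the barrier, counted from the reactant at its lowest located minimum, by 2.6 kcal/mol.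

Two levels remain on the same geometries. The first of them returns a barrier of 37.4 kcal/mol in electronic energy above the reactant at its lowest located minimum at ωB97X-D/def2-TZVP//B3LYP-D3(BJ)/def2-SVP in the gas phase. For the two sides it returns a reaction energy in electronic energy between the separate, relaxed molecules of the two sides at ωB97X-D/def2-TZVP//B3LYP-D3(BJ)/def2-SVP in the gas phase that comes to 2.0 kcal/mol. In electronic energy in the gas phase, the change from B3LYP-D3(BJ)/def2-SVP to ωB97X-D/def2-TZVP//B3LYP-D3(BJ)/def2-SVP raises the barrier, counted from the reactant at its lowest located minimum, by 4.4 kcal/mol.

One level is left. Here the saddle point stands at a barrier of 38.4 kcal/mol in electronic energy above the reactant at its lowest located minimum at ωB97M-V/def2-TZVP//B3LYP-D3(BJ)/def2-SVP in the gas phase. The two sides come with a reaction energy in electronic energy between the separate, relaxed molecules of the two sides at ωB97M-V/def2-TZVP//B3LYP-D3(BJ)/def2-SVP in the gas phase that comes to 4.1 kcal/mol. In electronic energy in the gas phase, the change from B3LYP-D3(BJ)/def2-SVP to ωB97M-V/def2-TZVP//B3LYP-D3(BJ)/def2-SVP raises the barrier, counted from the reactant at its lowest located minimum, by 5.4 kcal/mol.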